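`CC(=O)Oc1ccc[c:7](-[c:3]2[n:4][o:9][c:1](=O)[o:8]2)c1`

What exactly sits on the reacting atoms? C3 carries an aryl ring through C7, and that ring bears an acetoxy group meta to C7. C3 also belongs to a five-membered ring of C3, N4, O9, C1 and O8, in which C1 carries a carbonyl oxygen outside the ring. The step as drawn is `CC(=O)Oc1ccc[c:7](-[c:3]2[n:4][o:9][c:1](=O)[o:8]2)c1>>CC(=O)Oc1ccc[c:7]([N:4]=[C:3]=[O:8])c1.O=[C:1]=[O:9]`. As drawn, from left to right, this step is a loss of carbon dioxide from a dioxazolone to an isocyanate (the Lossen type). Reading the two sides against each other, C7-N4 forms, while C7-C3, N4-O9 and C1-O8 break. On the right, C3 holds N4 and O8, C7 sits on N4, and C1 departs with O9.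

The forecaster reasoned that the bond between the two electronegative atoms N4 and O9 would be the weakest link in the ring. Once that bond loosened, C1-O8 should lengthen in concert. The forecaster expected C1-O8 to change ahead of C7-C3 and the aryl shift to fall after the saddle point. It reasoned that the migration to nitrogen would form a distinct second stage behind a single transition state. The saddle should sit near the middle of the overall change, with the ring largely opened and the aryl group not yet transferred. The forecaster reasoned that the cost of breaking two ring bonds before compensation arrived would set the barrier.

None of that is taken on trust here. What follows is electronic energy at B3LYP-D3(BJ)/def2-SVP in the gas phase wherever nothing else is named, with each barrier counted from the minimum at the reactant end of the path. By bond order is meant the Wiberg bond order in the IAO basis, by charge the IAO charge.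

How far apart do C1 and O8 stand, and N4 and O9? 24% into the stretch of the path in which the bonds change, the electronic energy at B3LYP-D3(BJ)/def2-SVP in the gas phase stands at 37.9 kcal/mol above the minimum at the reactant end of the path; C7-N4 is 2.26 Å long (bond order 0.06), C7-C3 is 1.51 Å long (0.92), N4-O9 is 1.76 Å long (0.61), C1-O8 is 1.94 Å long (0.38).

Where does the saddle point lie? The transition state lies at 36% of the stretch of the path in which the bonds change. The blind forecast that the transition state would be central holds: judged by how far the bond changes have come, the transition state is central.

How high is that saddle? The climb comes out as a 42.3 kcal/mol barrier in electronic energy above the minimum at the reactant end of the path at B3LYP-D3(BJ)/def2-SVP in the gas phase. Beside it stands a 44.2 kcal/mol barrier in electronic energy above the minimum at the reactant end of the path at ωB97M-V/def2-TZVP//B3LYP-D3(BJ)/def2-SVP in the gas phase. On the height: the blind forecast of 34.0 kcal/mol for the barrier in electronic energy above the minimum at the reactant end of the path at B3LYP-D3(BJ)/def2-SVP in the gas phase lies 8.3 kcal/mol under the calculated value.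

Which moves sooner, C1-O8 or C7-C3? The blind forecast that C1-O8 would change before C7-C3 along the path holds: along the path C1-O8 changes before C7-C3. Where does each bond stand on that stretch? C1-O8 reaches half of its change at 19% of the stretch of the path in which the bonds change, and C7-C3 reaches half of its change at 61% of that stretch. And what of N4-O9 against C7-C3? Along the path N4-O9 changes before C7-C3.

Regarding the shape of the path, the blind forecast that the path would run in two stages does not hold: the path has a single stage.

What remains to check is C7, caught between C3 and N4: which of the two holds it further on? 76% into the stretch of the path in which the bonds change, the electronic energy at B3LYP-D3(BJ)/def2-SVP in the gas phase stands at 5.8 kcal/mol above the minimum at the reactant end of the path; C7-N4 is 1.59 Å long (bond order 0.77), C7-C3 is 1.79 Å long (0.28), N4-O9 is 2.55 Å long (0.00), C1-O8 is 2.49 Å long (0.02). The point at 76% of that stretch is not the path's end: its energy stands 51.7 kcal/mol above the minimum at the product end of the path. The calculation gives a -45.9 kcal/mol reaction energy in electronic energy between the minima at the two ends of the path at B3LYP-D3(BJ)/def2-SVP in the gas phase.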